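`CC[CH:7]=[C:4]=O.CCC=[C:9]=[O:2]`

Each of the two molecules carries an ethyl group on a carbon that also bears one hydrogen, and this carbon is doubly bonded to a central carbon, itself doubly bonded to oxygen. In one molecule the ethyl-bearing carbon is C7 and the central carbon is C4; in the other the central carbon is C9 and its oxygen is O2. The two molecules are the same compound, and the labels alone tell them apart. The step as drawn is `CC[CH:7]=[C:4]=O.CCC=[C:9]=[O:2]>>CC/C=[C:9]1/[C@H:7](CC)[C:4](=O)[O:2]1`. The step drawn here, read from left to right, is a [2+2] cycloaddition of two ketenes to a 4-alkylidene beta-lactone (the diketene type).

C7-C9 forms as a new bond between the ethyl-bearing carbon of one molecule and the central carbon of the other. C4-O2 forms as a new bond between the other central carbon and the oxygen. C7-C4 drops to a single bond, and C9-O2 drops to a single bond. The product so holds a four-membered ring of C7, C9, O2 and C4. C9 keeps a double bond to a carbon outside the ring, which bears the other ethyl group; C4 keeps its own oxygen as a carbonyl group; C7 carries an ethyl group and a hydrogen.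

The saddle point and the minima on both sides were optimised at B3LYP-D3(BJ)/def2-SVP in the gas phase, and every other level is a single point on those geometries. How high is the barrier of this step, what reaction energy goes with it, and how far do the two numbers differ from level to level? Barriers are counted from the separated molecules; unless something else is named they are given in electronic energy, in the gas phase, at B3LYP-D3(BJ)/def2-SVP. The calculation gives a barrier in electronic energy above the separated molecules at B3LYP-D3(BJ)/def2-SVP in the gas phase that comes to 17.0 kcal/mol. The two sides of the step are separated by a -32.5 kcal/mol reaction energy in electronic energy between the separate, relaxed molecules of the two sides at B3LYP-D3(BJ)/def2-SVP in the gas phase.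

Next in line is B3LYP/def2-SVP, with the same basis set and the dispersion term left out. This level of the series yields a barrier in electronic energy above the separated molecules at B3LYP/def2-SVP//B3LYP-D3(BJ)/def2-SVP in the gas phase that comes to 22.7 kcal/mol. Beside it stands a -27.3 kcal/mol reaction energy in electronic energy between the separate, relaxed molecules of the two sides at B3LYP/def2-SVP//B3LYP-D3(BJ)/def2-SVP in the gas phase. At B3LYP-D3(BJ)/def2-SVP, in electronic energy, the D3(BJ) dispersion term lowers the barrier, counted from the separated molecules, by 5.7 kcal/mol.

The basis set changes next. The step now has a barrier in electronic energy above the separated molecules at B3LYP/6-31G(d)//B3LYP-D3(BJ)/def2-SVP in the gas phase that comes to 21.3 kcal/mol. Paired with it is a -28.9 kcal/mol reaction energy in electronic energy between the separate, relaxed molecules of the two sides at B3LYP/6-31G(d)//B3LYP-D3(BJ)/def2-SVP in the gas phase. Going from B3LYP-D3(BJ)/def2-SVP to B3LYP/6-31G(d)//B3LYP-D3(BJ)/def2-SVP, in electronic energy in the gas phase, raises the barrier, counted from the separated molecules, by 4.3 kcal/mol.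

A different functional comes next on this basis set. The result for the step is a barrier in electronic energy above the separated molecules at M06-2X/6-31G(d)//B3LYP-D3(BJ)/def2-SVP in the gas phase that comes to 17.6 kcal/mol. Alongside comes a -37.6 kcal/mol reaction energy in electronic energy between the separate, relaxed molecules of the two sides at M06-2X/6-31G(d)//B3LYP-D3(BJ)/def2-SVP in the gas phase. Going from B3LYP-D3(BJ)/def2-SVP to M06-2X/6-31G(d)//B3LYP-D3(BJ)/def2-SVP, in electronic energy in the gas phase, moves the barrier, counted from the separated molecules, by 0.6 kcal/mol, which counts as about the same.

The final level returns to the basis set of the optimisation, with yet another functional. For the step it delivers a barrier in electronic energy above the separated molecules at ωB97X-D/def2-SVP//B3LYP-D3(BJ)/def2-SVP in the gas phase that comes to 18.1 kcal/mol. With this barrier goes a -37.9 kcal/mol reaction energy in electronic energy between the separate, relaxed molecules of the two sides at ωB97X-D/def2-SVP//B3LYP-D3(BJ)/def2-SVP in the gas phase. Going from B3LYP-D3(BJ)/def2-SVP to ωB97X-D/def2-SVP//B3LYP-D3(BJ)/def2-SVP, in electronic energy in the gas phase, raises the barrier, counted from the separated molecules, by 1.2 kcal/mol.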